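What does swapping the dimethylcarbamoyl group on the aldehyde for a pentafluorophenyl group do to the barrier of this ring closure?

Let us take it slowly, starting from the drawing: `FC(F)(F)[C:7]([CH:8]=[CH2:9])=[CH2:3].CN(C)C(=O)C[CH:6]=[O:5]>>CN(C)C(=O)C[C@H:6]1[CH2:9][CH:8]=[C:7](C(F)(F)F)[CH2:3][O:5]1`. On the diene `[CH2:9]=[CH:8][C:7](=[CH2:3])C(F)(F)F`, the trifluoromethyl group sits on C7, which is bonded to both C3 and C8. The aldehyde `CN(C)C(=O)C[CH:6]=[O:5]` reacts through C6 and O5, and a methylene group stands on C6. That methylene carries the dimethylcarbamoyl group here and the pentafluorophenyl group in `[O:5]=[CH:6]Cc1c(F)c(F)c(F)c(F)c1F`. The varied group sits one atom removed from C6, on no atom that gains a bond. As the reaction is drawn, C9-C6 and C3-O5 form, and a six-membered ring closes.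

What could one reason from these structures alone? The forecaster reasoned that the trifluoromethyl group would make the diene a reluctant donor, so that the carbonyl partner would have to be made electron-poor. The forecaster thought the amide nitrogen would blunt the pull felt at C6. It reasoned that the five fluorines would pull with no such compensation and would make C6 more electrophilic. The forecaster expected the large fluorinated ring to add dispersion stabilization at the transition state. The forecaster concluded that the methylene would insulate the group and that the pentafluorophenyl member should still have the lower barrier.

Unless something else is named, an energy here is an electronic energy at ωB97M-V/def2-TZVP on geometries from B3LYP-D3(BJ)/def2-SVP in the gas phase and a barrier is counted from the separated molecules. Each member's transition state is the endo one; the exo paths are not compared here. As to direction, the blind forecast that the pentafluorophenyl member would have the lower barrier holds: the barrier in electronic energy above the separated molecules at ωB97M-V/def2-TZVP//B3LYP-D3(BJ)/def2-SVP in the gas phase for the pentafluorophenyl member, 21.3 kcal/mol, is lower than that for the dimethylcarbamoyl member, 22.5 kcal/mol. The blind forecast of 1.5 kcal/mol for the gap by which the pentafluorophenyl member would lie below the other, both barriers taken in electronic energy above the separated molecules at ωB97M-V/def2-TZVP//B3LYP-D3(BJ)/def2-SVP in the gas phase, came out 0.3 kcal/mol too large, which counts as a hit. In the calculation, the barrier in electronic energy above the separated molecules at ωB97M-V/def2-TZVP//B3LYP-D3(BJ)/def2-SVP in the gas phase of the pentafluorophenyl member lies 1.2 kcal/mol below that of the dimethylcarbamoyl member.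

Now look at each member's transition state, one new bond at a time. C9-C6 joins one diene end to the carbon next to the varied methylene. The optimised structures give this comparison: C9-C6 at the transition state of the pentafluorophenyl member, 2.12 Å, is longer than that bond at the transition state of the dimethylcarbamoyl member, 2.08 Å. The other new bond is C3-O5, which joins the remaining diene end to the oxygen. Side by side, the dimethylcarbamoyl member shows 2.08 Å for C9-C6 and 1.98 Å for C3-O5 at the transition state of the dimethylcarbamoyl member, and the pentafluorophenyl member shows 2.12 Å for C9-C6 and 2.00 Å for C3-O5 at the transition state of the pentafluorophenyl member.

Two more things are worth checking, and a definition comes first: by bond order is meant the Wiberg bond order in the IAO basis, by charge the IAO charge, at B3LYP-D3(BJ)/def2-SVP. The two members are about the same in the C3-O5 distance, the charge on C9, the charge on C3, the charge on C6 and the charge on O5, all at the transition state. On the position along the path, the transition state is central in both members.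

Where the step ends, the reaction energy in electronic energy between the separate, relaxed molecules of the two sides at ωB97M-V/def2-TZVP//B3LYP-D3(BJ)/def2-SVP in the gas phase for the dimethylcarbamoyl member, -31.7 kcal/mol, and that for the pentafluorophenyl member, -31.3 kcal/mol, are about the same. Finally, take the level used for the geometries: the barrier in electronic energy above the separated molecules at B3LYP-D3(BJ)/def2-SVP in the gas phase for the dimethylcarbamoyl member, 16.1 kcal/mol, is higher than that for the pentafluorophenyl member, 13.4 kcal/mol.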